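Start with what you can read straight off the drawing: which groups sit on and next to the reacting atoms. The step as drawn runs `C[C:2](=[O:6])[CH:1]=[C:3]=[O:9].C1COC([CH:10]=[O:7])O1>>C[C:2]1=[CH:1][C:3](=[O:9])[O:7][C@@H:10](C2OCCO2)[O:6]1`. As drawn, from left to right, this step is a [4+2] cycloaddition of an alpha-oxoketene with a carbonyl compound to a 1,3-dioxin-4-one.

Take the left-hand molecule, `C[C:2](=[O:6])[CH:1]=[C:3]=[O:9]`. What sits on C2? A methyl group and the ketone oxygen O6. Next to C2 stands C1, which carries one hydrogen, and C1 is joined to the ketene carbon C3, which bears O9. You can read the chain O6, C2, C1, C3 along this molecule, with O6 and C3 at its two ends.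

And the partner, `[O:7]=[CH:10]C1OCCO1`? It is an aldehyde. C10 carries the carbonyl oxygen O7 and one hydrogen, and it is attached to a five-membered dioxolane ring through the ring carbon that stands between the two ring oxygens. That ring takes no part in the bond changes as drawn.

Which bonds have to change? Two bonds form: O6-C10 joins the ketone oxygen to the aldehyde carbon, and C3-O7 joins the ketene carbon to the aldehyde oxygen. O6-C2 drops to a single bond, C10-O7 drops to a single bond, and C1-C3 drops to a single bond, while C2-C1 rises to a double bond.

What is new in `C[C:2]1=[CH:1][C:3](=[O:9])[O:7][C@@H:10](C2OCCO2)[O:6]1`? A six-membered ring made up of C2, C1, C3, O7, C10 and O6. In it, C3 bears O7 beside its carbonyl oxygen O9, and C10 bears two ring oxygens, its hydrogen and the dioxolane ring, drawn with a defined configuration.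

On geometries from B3LYP-D3(BJ)/def2-SVP throughout: electronic energies in the gas phase, with barriers from the complex of the two partners. From the separated molecules this step's barrier at B3LYP/def2-SVP reads 1.6 kcal/mol; they first bind to a complex 4.0 kcal/mol below them, and from that complex the barriers here are counted. The depth of the complex is no sharp number here: in a double-zeta basis close partners borrow each other's basis functions, and that lowers both the complex and the transition state by a few kcal/mol against the separated molecules. This step's barrier reads 5.6 kcal/mol at B3LYP/def2-SVP and 4.5 kcal/mol at B3LYP-D3(BJ)/def2-SVP, a move by -1.1 kcal/mol. Over 248 steps of the class, computed alike, that change has a median of -0.7 kcal/mol; its middle eight tenths run from -1.7 kcal/mol to +1.4 kcal/mol: this step lies inside that span. Add the class's median to a barrier at B3LYP/def2-SVP: in eight of ten or more of these steps the sum lay within 2.1 kcal/mol of the barrier at B3LYP-D3(BJ)/def2-SVP; on a next step of the class allow for as much. For this step the sum is 4.9 kcal/mol and the barrier at B3LYP-D3(BJ)/def2-SVP 4.5 kcal/mol: 0.4 kcal/mol apart, within the allowance; taken as it is, the barrier at B3LYP/def2-SVP misses that at B3LYP-D3(BJ)/def2-SVP by 1.1 kcal/mol; this step is itself among the 248 steps counted.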